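Question: how high is the barrier for the addition of `[O-:1][N+:5]#[C:7]c1ccccc1F` to `C/[CH:8]=[CH:9]/C=O`, and what does that one word cover?

Read the structures as drawn. C7 of the dipole carries the ring with the fluorine next to the point of attachment, and it is joined through N5 to O1, which bears the formal negative charge. In the alkene, C8 carries a methyl group and C9 carries the aldehyde group. C7-C9 forms and O1-C8 forms, so a ring of five atoms closes in `C[C@H]1ON=C(c2ccccc2F)[C@@H]1C=O`, and the path treated here is the one whose saddle point has the aldehyde carbonyl group s-trans to the reacting double bond.

The forecaster reasoned that the aldehyde group would speed up the addition relative to a plain alkene. It thought that the methyl group on C8 and the conjugation of the aryl ring with the dipole should keep the barrier from going down further. For the reaction energy, the forecaster expected a strong release of energy from trading two pi bonds for two sigma bonds, and it expected the lost conjugation of the aldehyde with the alkene to temper that release.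

An energy needs a convention: the level is ωB97M-V/def2-TZVP//B3LYP-D3(BJ)/def2-SVP in the gas phase and the energies are given in electronic energy, unless something else is named; a barrier is counted from the separated molecules. For the saddle point the calculation gives a barrier of 10.5 kcal/mol in electronic energy above the separated molecules at ωB97M-V/def2-TZVP//B3LYP-D3(BJ)/def2-SVP in the gas phase. On the height of the climb, the blind forecast of 13.5 kcal/mol for the barrier in electronic energy above the separated molecules at ωB97M-V/def2-TZVP//B3LYP-D3(BJ)/def2-SVP in the gas phase came out 3.0 kcal/mol too high. Across the whole step the two sides are separated by a -45.3 kcal/mol reaction energy in electronic energy between the separate, relaxed molecules of the two sides at ωB97M-V/def2-TZVP//B3LYP-D3(BJ)/def2-SVP in the gas phase. The blind forecast of -44.0 kcal/mol for the reaction energy in electronic energy between the separate, relaxed molecules of the two sides at ωB97M-V/def2-TZVP//B3LYP-D3(BJ)/def2-SVP in the gas phase came out 1.3 kcal/mol too high, which counts as a hit.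

Now the kind of energy. With the vibrations in their ground state counted in, the same saddle point shows a barrier of 11.6 kcal/mol in electronic energy with zero-point energy above the separated molecules at ωB97M-V/def2-TZVP//B3LYP-D3(BJ)/def2-SVP in the gas phase. The thermal step comes next: going from electronic energy to enthalpy at B3LYP-D3(BJ)/def2-SVP in the gas phase moves the barrier, counted from the separated molecules, by 0.5 kcal/mol, which counts as about the same. The free energy of activation is the difference in Gibbs energy between the transition state and the starting molecules, and it is the quantity that enters the rate constant. Here it amounts to a barrier of 24.8 kcal/mol in free energy (harmonic, 1 atm) above the separated molecules at ωB97M-V/def2-TZVP//B3LYP-D3(BJ)/def2-SVP in the gas phase. Treating the low modes differently leads to a barrier of 25.3 kcal/mol in free energy (low modes after Grimme, 1 atm) above the separated molecules at ωB97M-V/def2-TZVP//B3LYP-D3(BJ)/def2-SVP in the gas phase. With the other standard state the harmonic value becomes a barrier of 22.9 kcal/mol in free energy (harmonic, 1 M) above the separated molecules at ωB97M-V/def2-TZVP//B3LYP-D3(BJ)/def2-SVP in the gas phase.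

Now the level of theory, on unchanged geometries: with the saddle point and the minima on both sides kept as optimised at B3LYP-D3(BJ)/def2-SVP, the barrier in electronic energy above the separated molecules in the gas phase comes to 5.9 kcal/mol at B3LYP-D3(BJ)/def2-SVP, 12.4 kcal/mol at B3LYP/6-31G(d), 9.6 kcal/mol at B3LYP-D3(BJ)/def2-TZVP, 8.9 kcal/mol at M06-2X/6-31G(d) and 10.5 kcal/mol at ωB97M-V/def2-TZVP.

The medium stands at the end. For the polar solvent, going from the gas phase to the SMD (solvation model based on density) continuum model of acetonitrile at B3LYP-D3(BJ)/def2-SVP, in electronic energy, raises the barrier, counted from the separated molecules, by 3.1 kcal/mol. For the other one, going from the gas phase to the SMD (solvation model based on density) continuum model of toluene at B3LYP-D3(BJ)/def2-SVP, in electronic energy, raises the barrier, counted from the separated molecules, by 2.6 kcal/mol.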